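Bonds to track in `C[N+:7](C)([C@@H:1](c1ccc(Br)cc1)[CH:6]=[CH2:9])[O-:5]>>C[N:7](C)[O:5][CH2:9]/[CH:6]=[CH:1]\c1ccc(Br)cc1`: C9-O5 forms, C1-N7 breaks, C6-C1 rises to a double bond, C9-C6 drops to a single bond.

As drawn, from left to right, this step is a [2,3]-Meisenheimer rearrangement of an allylic amine oxide.

Reading the drawn structures: on the left N7 carries a positive formal charge and O5 a negative one. N7 also holds two methyl groups, and C1 carries the bromophenyl ring and the vinyl group, whose methylene end is C9. On the right both formal charges are gone, and the nitrogen-oxygen bond is still there, with O5 bonded to both N7 and C9. C1 still bears its ring but is no longer a stereocentre.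

What do I want from this saddle point? How high is the barrier, what is the reaction energy, and how far apart do those numbers lie from level to level?

The saddle point and the minima on both sides were optimised at B3LYP-D3(BJ)/def2-SVP, and every other level here is a single point on those geometries. The level is B3LYP-D3(BJ)/def2-SVP in the gas phase and the energies are given in electronic energy, unless something else is named; a barrier is counted from the reactant at its lowest located minimum. On that footing the calculation arrives at an 11.1 kcal/mol barrier in electronic energy above the reactant at its lowest located minimum at B3LYP-D3(BJ)/def2-SVP in the gas phase. The step as a whole comes with a reaction energy in electronic energy between the separate, relaxed molecules of the two sides at B3LYP-D3(BJ)/def2-SVP in the gas phase that comes to -16.8 kcal/mol. These two are my reference numbers for everything below.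

Same functional, other basis set first: on those same geometries the result is a 12.5 kcal/mol barrier in electronic energy above the reactant at its lowest located minimum at B3LYP-D3(BJ)/def2-TZVP//B3LYP-D3(BJ)/def2-SVP in the gas phase. For the step as a whole, the computed value is a reaction energy in electronic energy between the separate, relaxed molecules of the two sides at B3LYP-D3(BJ)/def2-TZVP//B3LYP-D3(BJ)/def2-SVP in the gas phase that comes to -13.8 kcal/mol. How far is that barrier from the reference? Set against B3LYP-D3(BJ)/def2-SVP, B3LYP-D3(BJ)/def2-TZVP//B3LYP-D3(BJ)/def2-SVP raises the barrier, counted from the reactant at its lowest located minimum, by 1.4 kcal/mol, both in electronic energy in the gas phase.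

One more set of single points on those geometries remains. What barrier comes with it? The calculation has a 13.4 kcal/mol barrier in electronic energy above the reactant at its lowest located minimum at B3LYP/6-31G(d)//B3LYP-D3(BJ)/def2-SVP in the gas phase. And the step as a whole? Here it carries a reaction energy in electronic energy between the separate, relaxed molecules of the two sides at B3LYP/6-31G(d)//B3LYP-D3(BJ)/def2-SVP in the gas phase that comes to -20.2 kcal/mol. Now the distance of this barrier from the reference: set against B3LYP-D3(BJ)/def2-SVP, B3LYP/6-31G(d)//B3LYP-D3(BJ)/def2-SVP raises the barrier, counted from the reactant at its lowest located minimum, by 2.3 kcal/mol, both in electronic energy in the gas phase. Outside that comparison, ωB97M-V/def2-TZVP, which benchmarks usually find more accurate, gives this step a barrier of 22.7 kcal/mol on the same geometries. ωB97M-V/def2-TZVP also gives this step a reaction energy of -12.7 kcal/mol, though there it is not clearly the better level.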